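Start with what is drawn: `c1ccc([C:1]#[N+:3][CH2-:6])cc1.C[C:7]#[C:4]c1ccoc1>>C[C:7]1=[C:4](c2ccoc2)[C:1](c2ccccc2)=[N:3][CH2:6]1`. In the first molecule, C1 bears a phenyl ring and is joined to N3, and N3 bears the methylene end C6. In the second, C4 bears a furan ring and C7 bears a methyl group. As drawn, from left to right, this step is a 1,3-dipolar cycloaddition of a nitrile ylide to an alkyne. What has to happen? Bonds C1-C4 and C6-C7 form, and C4-C7 and C1-N3, drawn triple on the left, stand double on the right. The product as drawn holds a five-membered ring with one nitrogen in it.

What can be said of the energies from the structures alone? The forecaster reasoned that neither the methyl group nor the furan ring would activate the alkyne. It thought a partner of that kind should cost some extra height. It reasoned that the reactivity of the dipole and the small distortion needed should offset that cost. The forecaster judged the dipole to be a high-energy species. It expected the step to spend one pi bond of the alkyne and the charge separation of the ylide. It expected two new carbon-carbon bonds and the conjugation of imine and alkene with aryl rings to make the step release energy.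

Those are expectations, and a height needs a convention. For what follows, energies are given in electronic energy at ωB97M-V/def2-TZVP//B3LYP-D3(BJ)/def2-SVP in the gas phase, unless something else is named, and a barrier is counted from the separated molecules.

How high is the saddle point, then? The calculation finds a barrier in electronic energy above the separated molecules at ωB97M-V/def2-TZVP//B3LYP-D3(BJ)/def2-SVP in the gas phase that comes to 10.1 kcal/mol. The blind forecast of 11.0 kcal/mol for the barrier in electronic energy above the separated molecules at ωB97M-V/def2-TZVP//B3LYP-D3(BJ)/def2-SVP in the gas phase was 0.9 kcal/mol too high, which counts as a hit.

What does that number leave out? Zero-point energy is the first term to include, and the saddle point then shows a barrier in electronic energy with zero-point energy above the separated molecules at ωB97M-V/def2-TZVP//B3LYP-D3(BJ)/def2-SVP in the gas phase that comes to 10.8 kcal/mol. Enthalpy brings a barrier in enthalpy above the separated molecules at ωB97M-V/def2-TZVP//B3LYP-D3(BJ)/def2-SVP in the gas phase that comes to 10.5 kcal/mol.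

The free energy of activation is the free-energy difference between the saddle point and the starting state, the quantity that enters the rate. Does that quantity tell a different tale? Here the saddle point shows a barrier in free energy (harmonic, 1 atm) above the separated molecules at ωB97M-V/def2-TZVP//B3LYP-D3(BJ)/def2-SVP in the gas phase that comes to 23.9 kcal/mol. Does the treatment of the low modes matter? The answer is a barrier in free energy (low modes after Grimme, 1 atm) above the separated molecules at ωB97M-V/def2-TZVP//B3LYP-D3(BJ)/def2-SVP in the gas phase that comes to 24.7 kcal/mol. One further choice remains, the standard state. It yields a barrier in free energy (harmonic, 1 M) above the separated molecules at ωB97M-V/def2-TZVP//B3LYP-D3(BJ)/def2-SVP in the gas phase that comes to 22.0 kcal/mol and a barrier in free energy (low modes after Grimme, 1 M) above the separated molecules at ωB97M-V/def2-TZVP//B3LYP-D3(BJ)/def2-SVP in the gas phase that comes to 22.8 kcal/mol.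

All of these count from the separated molecules. Is that the only place to start? The two partners also form a complex. From there the calculation reports a barrier in electronic energy above the complex of the two partners at ωB97M-V/def2-TZVP//B3LYP-D3(BJ)/def2-SVP in the gas phase that comes to 16.5 kcal/mol. Its counterpart is a barrier in free energy (harmonic, 1 atm) above the complex of the two partners at ωB97M-V/def2-TZVP//B3LYP-D3(BJ)/def2-SVP in the gas phase that comes to 18.0 kcal/mol. How far apart do the two zeros lie? Counted from the complex of the two partners the barrier in electronic energy at B3LYP-D3(BJ)/def2-SVP in the gas phase is 8.3 kcal/mol higher than counted from the separated molecules. The depth of the complex is no sharp number here: in a double-zeta basis close partners borrow each other's basis functions, and that lowers both the complex and the transition state by a few kcal/mol against the separated molecules.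

Where does the step lead? The path ends with a -87.7 kcal/mol reaction energy in electronic energy between the minima at the two ends of the path at ωB97M-V/def2-TZVP//B3LYP-D3(BJ)/def2-SVP in the gas phase. The geometry level has a -80.9 kcal/mol reaction energy in electronic energy between the minima at the two ends of the path at B3LYP-D3(BJ)/def2-SVP in the gas phase. The two sides show a -94.1 kcal/mol reaction energy in electronic energy between the separate, relaxed molecules of the two sides at ωB97M-V/def2-TZVP//B3LYP-D3(BJ)/def2-SVP in the gas phase. The blind forecast of -68.0 kcal/mol for the reaction energy in electronic energy between the separate, relaxed molecules of the two sides at ωB97M-V/def2-TZVP//B3LYP-D3(BJ)/def2-SVP in the gas phase was 26.1 kcal/mol too high.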